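`C/[CH:3]=[CH:4]/[C:7](N)=[CH2:5]`

Bond bookkeeping to start with. C3-C5 forms, and that is the only new sigma bond. C7-C5 drops to a single bond. C7-C4 rises to a double bond. C4-C3 drops to a single bond. Nothing is cut outright; the open chain `C/[CH:3]=[CH:4]/[C:7](N)=[CH2:5]` closes to the cyclobutene `C[CH:3]1[CH2:5][C:7](N)=[CH:4]1`.

Reading the labels: C3 carries the methyl group and is one terminus of the diene. C5 is the methylene end and the other terminus. C7 bears the amino group and is joined to both C5 and C4, so the chain runs C3, C4, C7, C5. Joining the two termini gives a four-membered ring, with the double bond left between the two inner carbons. At the saddle point the reacting atoms form a ring of four atoms, the same four carbons.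

Note to self on how the numbers were made. The saddle point and the minima on both sides were optimised at B3LYP-D3(BJ)/def2-SVP in the gas phase. Every other level is a single point on those geometries. Convention for everything below: unless something else is named, an energy here is an electronic energy at B3LYP-D3(BJ)/def2-SVP in the gas phase, and a barrier is counted from the minimum at the reactant end of the path.

Questions I want answered. How high is the climb at the geometry's own level? Where does the product end sit against the reactant end? How much does each number move when the level is swapped?

For the ring closure the calculation gives a 41.2 kcal/mol barrier in electronic energy above the minimum at the reactant end of the path at B3LYP-D3(BJ)/def2-SVP in the gas phase. For the two ends of the path it gives a reaction energy of 7.5 kcal/mol in electronic energy between the minima at the two ends of the path at B3LYP-D3(BJ)/def2-SVP in the gas phase.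

Next, same functional and basis set, with the dispersion term taken off. The calculation gives a 41.7 kcal/mol barrier in electronic energy above the minimum at the reactant end of the path at B3LYP/def2-SVP//B3LYP-D3(BJ)/def2-SVP in the gas phase. As for the shift, going from B3LYP-D3(BJ)/def2-SVP to B3LYP/def2-SVP//B3LYP-D3(BJ)/def2-SVP, in electronic energy in the gas phase, moves the barrier, counted from the minimum at the reactant end of the path, by 0.4 kcal/mol, which counts as about the same. The two ends come out with a reaction energy of 7.7 kcal/mol in electronic energy between the minima at the two ends of the path at B3LYP/def2-SVP//B3LYP-D3(BJ)/def2-SVP in the gas phase.

Then the other functional with the other basis set. Here the calculation gives a 42.0 kcal/mol barrier in electronic energy above the minimum at the reactant end of the path at ωB97M-V/def2-TZVP//B3LYP-D3(BJ)/def2-SVP in the gas phase. The two ends come out with a reaction energy of 6.0 kcal/mol in electronic energy between the minima at the two ends of the path at ωB97M-V/def2-TZVP//B3LYP-D3(BJ)/def2-SVP in the gas phase. As for the barrier's shift, going from B3LYP-D3(BJ)/def2-SVP to ωB97M-V/def2-TZVP//B3LYP-D3(BJ)/def2-SVP, in electronic energy in the gas phase, moves the barrier, counted from the minimum at the reactant end of the path, by 0.7 kcal/mol, which counts as about the same.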